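Two paths leave from the same starting structure, `CC(C)(C)[N+:7]([B-:4](F)(F)[CH2:8][CH:3]=[CH2:6])=[CH2:9]`, and they end at the same product, `C=CCCN(B(F)F)C(C)(C)C`. What differs between them is the name of the path: the allyl shift over the chair and the allyl shift over the boat.

Start with what can be read off the drawing. B4 carries two fluorines, a formal negative charge and an allyl group attached through C8. N7 carries a formal positive charge, a tert-butyl group, a bond to B4 and a double bond to the methylene carbon C9. At the far end of the allyl group stands the double bond between C3 and C6. The full change is drawn as `CC(C)(C)[N+:7]([B-:4](F)(F)[CH2:8][CH:3]=[CH2:6])=[CH2:9]>>CC(C)(C)[N:7]([B:4](F)F)[CH2:9][CH2:6][CH:3]=[CH2:8]`.

Both paths make and break the same bonds. C6-C9 forms and C8-B4 breaks. C3-C8 rises to a double bond, while C6-C3 and N7-C9 each drop to a single bond. In the product, B4 holds its two fluorines and N7, and both formal charges are gone. The reacting atoms form a ring of six atoms, running from C6 through C3, C8, B4, N7 and C9 and back to C6. At one saddle point these atoms lie roughly as in the chair form of cyclohexane, and at the other roughly as in its boat form.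

This leaves three questions open. What distances do the forming and breaking bonds show at each saddle point? How high is each barrier above the common starting structure? And in what do the two transition states differ?

Begin with the chair. The optimised saddle point has 2.10 Å for C6-C9 and 1.82 Å for C8-B4 at the transition state of the allyl shift over the chair path. For the position of a saddle point along its path, by bond order is meant the Wiberg bond order in the IAO basis, by charge the IAO charge, at B3LYP-D3(BJ)/def2-SVP. On that measure, the transition state of the allyl shift over the chair path is early.

Now the boat. Its optimised saddle point has 2.13 Å for C6-C9 and 1.96 Å for C8-B4 at the transition state of the allyl shift over the boat path. In this structure, the transition state of the allyl shift over the boat path is central, and C8-B4 and C6-C9 are about equally far along at the transition state of the allyl shift over the boat path.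

How high do these two structures stand? For the energies that answer this, unless something else is named, an energy here is an electronic energy at ωB97M-V/def2-TZVP on geometries from B3LYP-D3(BJ)/def2-SVP in the gas phase and a barrier is counted from the reactant at its lowest located minimum. In the calculation, from the allyl shift over the chair path to the allyl shift over the boat path the barrier in electronic energy above the reactant at its lowest located minimum at ωB97M-V/def2-TZVP//B3LYP-D3(BJ)/def2-SVP in the gas phase goes up by 7.0 kcal/mol, from 11.6 kcal/mol to 18.6 kcal/mol. The verdict on the pair comes next: the allyl shift over the chair path is favoured over the allyl shift over the boat path, of the paths computed. A second pair of barriers stands beside these: the barrier in electronic energy above the reactant at its lowest located minimum at B3LYP-D3(BJ)/def2-SVP in the gas phase on the allyl shift over the chair path, 8.3 kcal/mol, is lower than that on the allyl shift over the boat path, 13.9 kcal/mol.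

What of the far end of each path, where the same product is reached? Here the reaction energy in electronic energy between the reactant and the product, each at its lowest located minimum at ωB97M-V/def2-TZVP//B3LYP-D3(BJ)/def2-SVP in the gas phase on the allyl shift over the chair path, -22.4 kcal/mol, and that on the allyl shift over the boat path, -22.4 kcal/mol, are about the same.

Turn now to the two saddle points themselves. Do the atoms of the ring carry different charges there? In the calculation, the two paths are about the same in the charge on C6, the charge on C8, the charge on B4 and the charge on C9, all at the transition state.

The distances remain, and the breaking bond is the one to set side by side. Between the two optimised structures, C8-B4 at the transition state of the allyl shift over the boat path, 1.96 Å, is longer than that bond at the transition state of the allyl shift over the chair path, 1.82 Å.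

Does the barrier go along with the C8-B4 distance at the transition state?

In this pair the lower barrier in electronic energy above the reactant at its lowest located minimum at ωB97M-V/def2-TZVP//B3LYP-D3(BJ)/def2-SVP in the gas phase goes with the shorter C8-B4 distance at the transition state.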